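Look first at what is drawn. Here is the step: `COc1cccc(/[CH:4]=[CH:3]\[CH2:5][N:1]=[N+:7]=[N-:2])c1>>COc1cccc([C@H:4]([CH:3]=[CH2:5])[N:2]=[N+:7]=[N-:1])c1`. On the left, a chain runs from the benzene ring through C4 and C3 to C5. C4 carries that ring, which bears a methoxy group, and C4 and C3 share the double bond. C5 is a methylene carbon, and it holds the azide through N1. The azide runs N1, N7, N2, so N2 is its far end. On the right, C4 carries the ring and the azide, now attached through N2, and C5 is a terminal methylene end.

What has to change, then? N2-C4 forms and N1-C5 breaks. C3-C4 drops to a single bond, and C5-C3 rises to a double bond. The step drawn here, read from left to right, is a [3,3]-sigmatropic shift of an allylic azide (Winstein rearrangement).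

Now two questions for you. How high is the barrier of this step? And is that height one number, or several?

Before any value, you need to know how it is counted. For this lecture, barriers are counted from the reactant at its lowest located minimum; unless something else is named they are given in electronic energy, in the gas phase, at ωB97M-V/def2-TZVP//B3LYP-D3(BJ)/def2-SVP. How high, then? The saddle point stands at a 29.0 kcal/mol barrier above the reactant at its lowest located minimum, in electronic energy at ωB97M-V/def2-TZVP//B3LYP-D3(BJ)/def2-SVP in the gas phase.

Next, hold the structures fixed and let the method vary. What comes out? The barrier in electronic energy above the reactant at its lowest located minimum in the gas phase, always with the saddle point and the minima on both sides as optimised at B3LYP-D3(BJ)/def2-SVP, comes to 26.9 kcal/mol at B3LYP-D3(BJ)/def2-SVP, 25.6 kcal/mol at B3LYP/6-31G(d), 23.9 kcal/mol at B3LYP-D3(BJ)/6-31G(d), 33.8 kcal/mol at ωB97X-D/def2-SVP and 29.0 kcal/mol at ωB97M-V/def2-TZVP.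

How far does each remaining method stand from the one that made the geometries? Start with the first of them: with B3LYP-D3(BJ)/def2-SVP as the reference, B3LYP/6-31G(d)//B3LYP-D3(BJ)/def2-SVP gives a barrier, counted from the reactant at its lowest located minimum, that is 1.3 kcal/mol lower, in electronic energy in the gas phase. Then the second: with B3LYP-D3(BJ)/def2-SVP as the reference, B3LYP-D3(BJ)/6-31G(d)//B3LYP-D3(BJ)/def2-SVP gives a barrier, counted from the reactant at its lowest located minimum, that is 3.0 kcal/mol lower, in electronic energy in the gas phase. And the third: with B3LYP-D3(BJ)/def2-SVP as the reference, ωB97X-D/def2-SVP//B3LYP-D3(BJ)/def2-SVP gives a barrier, counted from the reactant at its lowest located minimum, that is 6.9 kcal/mol higher, in electronic energy in the gas phase.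

One thing remains to vary, and that is the surroundings of the molecule. What happens once a continuum replaces empty space? Begin here: the barrier, counted from the reactant at its lowest located minimum, falls by 2.1 kcal/mol on the way from the gas phase into a conductor-like polarizable continuum model of acetonitrile, at B3LYP-D3(BJ)/def2-SVP, in electronic energy. Keep that solvent and change the model: the barrier, counted from the reactant at its lowest located minimum, falls by 1.8 kcal/mol on the way from the gas phase into the SMD (solvation model based on density) continuum model of acetonitrile, at B3LYP-D3(BJ)/def2-SVP, in electronic energy. Now change the solvent: the barrier, counted from the reactant at its lowest located minimum, falls by 1.1 kcal/mol on the way from the gas phase into a conductor-like polarizable continuum model of toluene, at B3LYP-D3(BJ)/def2-SVP, in electronic energy. Change the model once more, and the barrier, counted from the reactant at its lowest located minimum, moves by 0.7 kcal/mol, which counts as about the same, on the way from the gas phase into the SMD (solvation model based on density) continuum model of toluene, at B3LYP-D3(BJ)/def2-SVP, in electronic energy.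

Where does the step lead? Turn to the far end of the path.

The step carries a reaction energy of 3.1 kcal/mol between the minima at the two ends of the path, in electronic energy at B3LYP-D3(BJ)/def2-SVP in the gas phase. The path closes with a reaction energy of 1.9 kcal/mol between the minima at the two ends of the path, in electronic energy at ωB97M-V/def2-TZVP//B3LYP-D3(BJ)/def2-SVP in the gas phase.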